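The methyl member is drawn as `CCC[C:2](=[O:9])[CH:10]=[C:8]=[O:3].C[CH:4]=[O:1]>>CCC[C:2]1=[CH:10][C:8](=[O:3])[O:1][C@@H:4](C)[O:9]1`, and the hydrogen member as `CCC[C:2](=[O:9])[CH:10]=[C:8]=[O:3].[CH2:4]=[O:1]>>CCC[C:2]1=[CH:10][C:8](=[O:3])[O:1][CH2:4][O:9]1`. The pair shown is made of two reactions of a single class: from left to right as drawn, a [4+2] cycloaddition of an alpha-oxoketene with a carbonyl compound to a 1,3-dioxin-4-one each time.

Both members have the same alpha-oxoketene on the left-hand side, `CCC[C:2](=[O:9])[CH:10]=[C:8]=[O:3]`. Its propyl chain stands on the ketone carbon C2, which carries the ketone oxygen O9. C10 links C2 to the ketene carbon C8, and O3 is the ketene oxygen. Beside this molecule stands a carbonyl compound with carbon C4 and oxygen O1: `C[CH:4]=[O:1]` in the methyl member and `[CH2:4]=[O:1]` in the hydrogen member. The right-hand side of each reaction is one molecule with a six-membered ring: `CCC[C:2]1=[CH:10][C:8](=[O:3])[O:1][C@@H:4](C)[O:9]1` in the methyl member and `CCC[C:2]1=[CH:10][C:8](=[O:3])[O:1][CH2:4][O:9]1` in the hydrogen member. The right-hand side has two bonds that the left-hand side has not: O9-C4 is a new bond, and C8-O1 is a new bond. No bond breaks as drawn. O9-C2 drops to a single bond, C10-C8 drops to a single bond and C4-O1 drops to a single bond, while C2-C10 rises to a double bond. The one group that is changed stands on C4: a methyl group in the methyl member, a hydrogen in the hydrogen member. On the left-hand side, C4 is the carbonyl carbon of the partner; on the right-hand side, it is the ring carbon between O1 and O9. On both sides, the group sits directly on an atom whose bonds change.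

Which member has the lower, that is the more negative, reaction energy is said only for differences above 1.0 kcal/mol; one definition serves both members: right-hand side less left-hand side, taken between the separate, relaxed molecules of the two sides; gas phase and electronic energy are common to the four reaction energies; the four numbers rest on the structures optimised at B3LYP-D3(BJ)/def2-SVP. The methyl member has a reaction energy of -34.1 kcal/mol at B3LYP-D3(BJ)/def2-SVP, the hydrogen member one of -36.9 kcal/mol: the hydrogen member is lower in reaction energy by 2.8 kcal/mol. Taken at ωB97M-V/def2-TZVP, the reaction energy is -32.9 kcal/mol in the methyl member's case and -35.9 kcal/mol in the hydrogen member's: a difference of 3.0 kcal/mol, and the hydrogen member lies lower. Run the hydrogen member's reaction forwards and the methyl member's backwards, on paper: the energy of that exchange is the hydrogen member's reaction energy less the methyl member's. From B3LYP-D3(BJ)/def2-SVP to ωB97M-V/def2-TZVP, +1.2 kcal/mol is the shift of the methyl member's reaction energy and +1.0 kcal/mol that of the hydrogen member's; the difference was -2.8 kcal/mol and becomes -3.0 kcal/mol: a change of 0.2 kcal/mol. In this class, where 824 pairs of 468 reactions are counted, the median sizes are 1.3 kcal/mol for the shift of a reaction energy and 0.6 kcal/mol for the change of a difference; in eight pairs out of ten the change stays at 1.4 kcal/mol or less; for the 551 pairs that can be ranked at B3LYP-D3(BJ)/def2-SVP, the ranking at ωB97M-V/def2-TZVP is the same in 472, reversed in 1 and too close to call in 78; this pair is part of that count. For a pair of the class that was not counted, the difference at B3LYP-D3(BJ)/def2-SVP serves as the estimate at ωB97M-V/def2-TZVP, to within 1.4 kcal/mol eight times out of ten; in 472 of the 551 ranked pairs the lower member stays the same; one reaction energy alone shifts by 1.3 kcal/mol in the median, at least double the 0.6 kcal/mol of a difference; agreement between the two settings is counted; the accuracy of either level is a separate matter. Held against that rule, this pair's difference changes by 0.2 kcal/mol, within the rule's 1.4 kcal/mol; at B3LYP-D3(BJ)/def2-SVP as at ωB97M-V/def2-TZVP, the lower reaction energy belongs to the hydrogen member.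

How often such an estimate holds was counted on some computed cases of the class; for further cases it may hold less often.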